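In `C[C:3](C)=[CH2:6].O=C[CH2:2][CH3:9]>>O=C[CH:2]=[CH2:9].C[CH:3](C)[CH3:6]` the bonds to be made are C3-H2 and C6-H9, and the bonds to be broken are H2-C2 and H9-C9. Its class: steps of two public data sets, computed anew, in which bonds between the same elements form, break and change their order in the same pattern.

Which molecules meet here? One is isobutene, `[CH2:6]=[C:3](C)C`, a hydrocarbon of four carbon atoms whose one double bond joins C3 to C6. The other is propanal, `CCC=O`, a chain of three carbon atoms that ends in an aldehyde group.

What sits at the reacting atoms? C3 carries two methyl groups and no hydrogen. C6 is a methylene end with two hydrogens. C2 is the carbon next to the aldehyde group, and besides that group and C9 it carries two hydrogens, H2 and one other. C9 is the methyl carbon of the chain, and it carries H9 and two other hydrogens.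

Where does each hydrogen go? H2 leaves C2 and ends on C3. H9 leaves C9 and ends on C6. The two hydrogens leave neighbouring carbons of propanal and arrive on the two carbons of the double bond of isobutene. No carbon-carbon bond forms between the two molecules: hydrogen alone passes from one to the other.

What do the reacting atoms form at the saddle point? They form a ring of six atoms, running C3, H2, C2, C9, H9, C6 and back to C3.

What is new in the products? C2-C9 rises to a double bond, and C3-C6 drops to a single bond. Propanal has become acrolein, `[CH2:9]=[CH:2]C=O`, with the aldehyde group still on C2. Isobutene has become isobutane, `C[CH:3](C)[CH3:6]`, in which C3 now bears the former H2 and C6 is a methyl group holding the former H9.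

Geometries from B3LYP-D3(BJ)/def2-SVP; on them electronic energies in the gas phase, barriers from the separated molecules.

At M06-2X/def2-TZVP this step's barrier is 48.2 kcal/mol, at ωB97M-V/def2-TZVP 49.1 kcal/mol: a move by +0.9 kcal/mol. Eight of ten of the 71 steps of its class computed alike show a move between -0.2 kcal/mol and +1.1 kcal/mol, with a median of +0.4 kcal/mol: this step lies inside that span. The class's median move, +0.4 kcal/mol, is small: what counts on a next step of this class computed alike is the allowance: the barrier at M06-2X/def2-TZVP with the median added came within 0.7 kcal/mol of the barrier at ωB97M-V/def2-TZVP in eight of ten or more of these steps. For this step the sum is 48.6 kcal/mol and the barrier at ωB97M-V/def2-TZVP 49.1 kcal/mol: 0.5 kcal/mol apart, within the allowance; with nothing added the two barriers lie 0.9 kcal/mol apart; this step is itself among the 71 steps counted.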